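`C/[CH:3]=[CH:8]/[CH:6]=[CH2:7].Brc1ccc(C[CH:9]=[O:1])cc1`

A student asks: if I change the group on C3 of the diene, what else changes along with the barrier?

Which quantity moves with the barrier across these six members: the reaction energy, or a distance at the transition state?

Begin with one member drawn in full, the methyl member: `C/[CH:3]=[CH:8]/[CH:6]=[CH2:7].Brc1ccc(C[CH:9]=[O:1])cc1>>C[C@@H:3]1[CH:8]=[CH:6][CH2:7][C@@H:9](Cc2ccc(Br)cc2)[O:1]1`. Two bonds form, C7-C9 and C3-O1, one at each end of the diene. C9-O1 drops to a single bond. C6-C8 rises to a double bond. C7-C6 and C8-C3 each drop to a single bond. Follow the atoms around the drawn product and you pass O1, C3, C8, C6, C7 and C9, a ring of six. In every member the reacting atoms form a ring of six atoms at the transition state.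

What differs is the group on C3. C3 is the atom that takes up O1. C7, at the other end of the diene, bears no group in any member, and the aldehyde `O=CCc1ccc(Br)cc1` is the same in all six.

Sort the six by the atom that joins the group to C3. In the methyl member and the trifluoromethyl member that atom is carbon: compare `[CH2:7]=[CH:6]/[CH:8]=[CH:3]/C` with `[CH2:7]=[CH:6]/[CH:8]=[CH:3]/C(F)(F)F`. In the fluoro member and the bromo member it is a halogen, as in `[CH2:7]=[CH:6]/[CH:8]=[CH:3]/F` and `[CH2:7]=[CH:6]/[CH:8]=[CH:3]/Br`. In the nitro member, `[CH2:7]=[CH:6]/[CH:8]=[CH:3]/[N+](=O)[O-]`, it is a nitrogen with a formal positive charge. In the hydrogen member, `[CH2:7]=[CH:6][CH:8]=[CH2:3]`, C3 is a plain methylene end.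

How high are the barriers? Before any number, one convention: unless something else is named, an energy here is an electronic energy at ωB97M-V/def2-TZVP on geometries from B3LYP-D3(BJ)/def2-SVP in the gas phase and a barrier is counted from the separated molecules. In the calculation, the lowest barriers in electronic energy above the separated molecules at ωB97M-V/def2-TZVP//B3LYP-D3(BJ)/def2-SVP in the gas phase in the series are about the same: 20.5 kcal/mol for the fluoro member and 20.8 kcal/mol for the methyl member. That pair comes from two different groups of our sorting. Now a further pair: the barrier in electronic energy above the separated molecules at ωB97M-V/def2-TZVP//B3LYP-D3(BJ)/def2-SVP in the gas phase for the hydrogen member, 24.4 kcal/mol, is higher than that for the bromo member, 22.9 kcal/mol. Next comes a 25.2 kcal/mol barrier in electronic energy above the separated molecules at ωB97M-V/def2-TZVP//B3LYP-D3(BJ)/def2-SVP in the gas phase for the trifluoromethyl member. The nitro group on C3 brings a 25.8 kcal/mol barrier in electronic energy above the separated molecules at ωB97M-V/def2-TZVP//B3LYP-D3(BJ)/def2-SVP in the gas phase for the nitro member. The spread comes to a range of 5.3 kcal/mol between the lowest and the highest value of the barrier in electronic energy above the separated molecules at ωB97M-V/def2-TZVP//B3LYP-D3(BJ)/def2-SVP in the gas phase in the series.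

Take one quantity at a time, starting with the two ends of each reaction. For the six ring closures, in rising order of the reaction energy in electronic energy between the separate, relaxed molecules of the two sides at ωB97M-V/def2-TZVP//B3LYP-D3(BJ)/def2-SVP in the gas phase: the fluoro member, -38.1 kcal/mol; the bromo member, -34.9 kcal/mol; the nitro member, -33.0 kcal/mol; the trifluoromethyl member, -29.6 kcal/mol, and the methyl member, -29.5 kcal/mol, and the hydrogen member, -28.8 kcal/mol, about the same.

Does the reaction energy go along with the barrier here?

Among the six members, in seven of the ten pairs that differ in both, the lower barrier in electronic energy above the separated molecules at ωB97M-V/def2-TZVP//B3LYP-D3(BJ)/def2-SVP in the gas phase goes with the lower reaction energy between the separate, relaxed molecules of the two sides, in the other three with the higher: the two do not go one way together; in two further pairs the barrier differs though the reaction energy does not.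

Now to the transition state itself. One more convention belongs here: by bond order is meant the Wiberg bond order in the IAO basis, at B3LYP-D3(BJ)/def2-SVP. Start with the fluoro member. The transition state of the fluoro member is early. Which of its new bonds has come further? At the transition state of the fluoro member, C7-C9 is further along than C3-O1. Here C7-C9 has covered 47% of the way to its product bond order at the transition state of the fluoro member, and C3-O1 has covered 30% of the way to its product bond order. Put the same question to the bromo member. The transition state of the bromo member is central, and at the transition state of the bromo member, C7-C9 is further along than C3-O1. Here C7-C9 has covered 50% of the way to its product bond order at the transition state of the bromo member, and C3-O1 has covered 30% of the way to its product bond order.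

One quantity remains, a plain distance. The bond to look at is C3-O1, on the atom that carries the group. The optimised structures have a C3-O1 distance of 2.00 Å at the transition state of the nitro member, a C3-O1 distance of 2.02 Å at the transition state of the trifluoromethyl member and a C3-O1 distance of 2.05 Å at the transition state of the hydrogen member. Beside these stand a C3-O1 distance of 2.05 Å at the transition state of the fluoro member, a C3-O1 distance of 2.07 Å at the transition state of the bromo member and a C3-O1 distance of 2.08 Å at the transition state of the methyl member.

Does the C3-O1 distance at the transition state go along with the barrier?

Among the six members, in every pair that differs in both, the lower barrier in electronic energy above the separated molecules at ωB97M-V/def2-TZVP//B3LYP-D3(BJ)/def2-SVP in the gas phase goes with the longer C3-O1 distance at the transition state; in six further pairs the barrier differs though that distance does not.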